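`O=[c:6]1[nH][cH:9][cH:4][nH:2]1`

Start with the bonds, and keep the labels in front of you. C6-C9 forms and N2-C6 breaks: these are the two events that turn `O=[c:6]1[nH][cH:9][cH:4][nH:2]1` into `[H]/[N:2]=[CH:4]/[CH:9]1N[C:6]1=O`. What goes along with them in the drawing? N2-C4 rises to a double bond, and C4-C9 drops to a single bond.

Now read the two structures as drawn. The reactant is a ring of five atoms: the carbonyl carbon C6 sits between two ring nitrogens, each bearing a hydrogen, and C9 and C4 close the ring on the other side. In the product C6 has let go of N2 and holds C9, so C6, C9 and the unlabelled nitrogen make a ring of three atoms that still carries the carbonyl oxygen. Where has N2 gone? It stands outside that ring, as the nitrogen of an imine group that hangs on C9 through C4.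

Which atoms take part at the saddle point? C6, N2, C4 and C9, and you can trace them round: the reacting atoms form a ring of four atoms there.

Here is what stays open once the drawing is read. How high is the barrier for this step? How far apart in energy are the two ends of the path? And how far does each number depend on the level that is named with it?

Before any energy you need the convention: the level is B3LYP-D3(BJ)/def2-SVP in the gas phase and the energies are given in electronic energy, unless something else is named; a barrier is counted from the minimum at the reactant end of the path. The saddle point and both minima were optimised there, and every other level you will hear is a single point on those structures.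

For the climb out of the five-membered ring, the calculation finds a barrier in electronic energy above the minimum at the reactant end of the path at B3LYP-D3(BJ)/def2-SVP in the gas phase that comes to 83.7 kcal/mol. Across the whole step it gives a reaction energy of 57.0 kcal/mol in electronic energy between the minima at the two ends of the path at B3LYP-D3(BJ)/def2-SVP in the gas phase.

What does the dispersion term do here? Take it away and you have a barrier in electronic energy above the minimum at the reactant end of the path at B3LYP/def2-SVP//B3LYP-D3(BJ)/def2-SVP in the gas phase that comes to 83.9 kcal/mol. Put as a shift, at B3LYP-D3(BJ)/def2-SVP, in electronic energy, the D3(BJ) dispersion term moves the barrier, counted from the minimum at the reactant end of the path, by 0.2 kcal/mol, which counts as about the same.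

Next you change level and keep the structures. The single points yield a barrier in electronic energy above the minimum at the reactant end of the path at M06-2X/def2-TZVP//B3LYP-D3(BJ)/def2-SVP in the gas phase that comes to 84.1 kcal/mol, along with a reaction energy of 54.2 kcal/mol in electronic energy between the minima at the two ends of the path at M06-2X/def2-TZVP//B3LYP-D3(BJ)/def2-SVP in the gas phase. Against the starting level, going from B3LYP-D3(BJ)/def2-SVP to M06-2X/def2-TZVP//B3LYP-D3(BJ)/def2-SVP, in electronic energy in the gas phase, moves the barrier, counted from the minimum at the reactant end of the path, by 0.5 kcal/mol, which counts as about the same.

One level remains. There the computed values are a barrier in electronic energy above the minimum at the reactant end of the path at ωB97M-V/def2-TZVP//B3LYP-D3(BJ)/def2-SVP in the gas phase that comes to 82.7 kcal/mol and a reaction energy of 54.3 kcal/mol in electronic energy between the minima at the two ends of the path at ωB97M-V/def2-TZVP//B3LYP-D3(BJ)/def2-SVP in the gas phase. As for its shift, going from B3LYP-D3(BJ)/def2-SVP to ωB97M-V/def2-TZVP//B3LYP-D3(BJ)/def2-SVP, in electronic energy in the gas phase, moves the barrier, counted from the minimum at the reactant end of the path, by 1.0 kcal/mol, which counts as about the same.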